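We start where the forecaster started. It had the two structures, the bonds that change, the level, the medium and the question, and it had nothing from the calculation. So let us draw what it had: `C1C[N+:2]([O-:3])=[CH:5]C1.C[C:1](C)=[CH:4][N+](=O)[O-]>>C[C:1]1(C)[O:3][N:2]2CCC[C@@H:5]2[C@H:4]1[N+](=O)[O-]`. The step drawn here, read from left to right, is a 1,3-dipolar cycloaddition of a nitrone to an alkene. Here partner A is `[O-:3][N+:2]1=[CH:5]CCC1`, which bears N2, O3 and C5, and partner B is `C[C:1](C)=[CH:4][N+](=O)[O-]`, which bears C1 and C4.

Reading the drawing, two bonds form, C5-C4 and O3-C1, and the new ring has five atoms: N2, O3, C1, C4 and C5. C1 carries two methyl groups, and C4 carries the nitro group.

Now the reasoning, as we would retell it at the board. The forecaster mistakenly reasoned that the nitro group would make C4 the electron-poor end of the alkene, when that end is in fact the far carbon, C1. It mistook C5 for the nucleophilic end of the dipole, which in a nitrone is the oxygen, and it expected C5-C4 to form first and to be well along at the transition state. The forecaster judged that O3-C1 would lag for two reasons. It wrongly thought the oxygen would be the less nucleophilic end of the dipole, facing a carbon that lacked activation, when O3 is the more nucleophilic end and C1 is activated by the nitro group. It also reasoned that closing onto the two methyl groups of C1 would create a quaternary centre and would meet resistance. The forecaster guessed a shorter length for C5-C4 and a longer one for O3-C1. It concluded that one bond well along and the other barely begun would average out to a central transition state. The forecaster judged that polarization from the nitro group would help the addition, and it guessed a figure for the barrier on that reasoning.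

Now we turn to the calculation, and to the exo transition state, where the reacting atoms form a ring of five atoms. This saddle point carries a single imaginary frequency of 364i cm-1, and along the path the bonds change in one stage.

We take the carbon-carbon contact to begin with, and the optimised structure has C5-C4 measuring 2.19 Å at the transition state. The forecast of 2.15 Å for C5-C4 was 0.04 Å too short, which counts as a hit. Over on the oxygen side, the same structure has O3-C1 measuring 1.91 Å. The forecast of 2.50 Å for O3-C1 was 0.59 Å too long. For scale, we write next to these C5-C4 measuring 1.53 Å at the product end of the path and O3-C1 measuring 1.45 Å.

A convention for the next stretch of the board: by bond order is meant the Wiberg bond order in the IAO basis, by charge the IAO charge, at B3LYP-D3(BJ)/def2-SVP. Up go a bond order of 0.36 for C5-C4 at the transition state and a bond order of 0.46 for O3-C1. Alongside them we put a bond order of 1.36 for C5-N2, a bond order of 1.29 for C4-C1 and a bond order of 1.16 for O3-N2. In terms of progress, C5-C4 has made 37% of its change in bond order, and O3-C1 has made 50% of its change in bond order. The guess that C5-C4 would form first, with O3-C1 lagging, does not hold. On average the two forming bonds stand at 44% of their change in bond order, with a synchronicity of 0.84 at the transition state. The blind forecast that the transition state would be central holds: this is a central transition state.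

What about the frontier orbitals? Here the gap from the HOMO of partner A to the LUMO of partner B at B3LYP-D3(BJ)/def2-SVP, 3.5 eV, is smaller than the gap from the HOMO of partner B to the LUMO of partner A at B3LYP-D3(BJ)/def2-SVP, 7.3 eV. Between the partners, partner A has given up 0.11 e of charge at the transition state, and partner B has taken up 0.11 e of charge at the transition state.

Now we come to the energies, and we fix their convention: what follows is electronic energy at ωB97M-V/def2-TZVP on geometries from B3LYP-D3(BJ)/def2-SVP in the gas phase, with each barrier counted from the separated molecules, wherever nothing else is named. What does it cost to deform the two molecules? We find that the electronic distortion energy of partner A at B3LYP-D3(BJ)/def2-SVP in the gas phase, 15.9 kcal/mol, and that of partner B, 15.7 kcal/mol, are about the same. Against that cost stands an electronic interaction energy of -30.8 kcal/mol between the two distorted partners at the transition state at B3LYP-D3(BJ)/def2-SVP in the gas phase. For the whole step we write down a reaction energy that comes to -36.3 kcal/mol in electronic energy between the separate, relaxed molecules of the two sides at ωB97M-V/def2-TZVP//B3LYP-D3(BJ)/def2-SVP in the gas phase. The height we have been after comes out as a barrier of 4.9 kcal/mol in electronic energy above the separated molecules at ωB97M-V/def2-TZVP//B3LYP-D3(BJ)/def2-SVP in the gas phase. The blind forecast of 14.0 kcal/mol for the barrier in electronic energy above the separated molecules at ωB97M-V/def2-TZVP//B3LYP-D3(BJ)/def2-SVP in the gas phase was 9.1 kcal/mol too high.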